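In `[H]/[N:5]=[C:4](\N)[CH:2]1C(=C)[CH:7]1[OH:8]>>C=C([CH:7]=[O:8])[CH:2]=[C:4](N)[NH2:5]`, the bonds to be made and broken are these: N5-H8 forms, O8-H8 breaks and C7-C2 breaks. Sorted by what happens to the bonds, this step stands with steps that start from one molecule, from a public data set, recomputed alike, in which likewise a hydrogen-nitrogen bond forms, a carbon-carbon bond breaks, a hydrogen-oxygen bond breaks, a carbon-carbon single bond becomes a double bond, a carbon-oxygen single bond becomes a double bond and a carbon-nitrogen double bond becomes a single bond. Membership goes by the changing bonds and by which of them share an atom, not by what else the molecule bears; the largest member has 10 non-hydrogen atoms.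

What is the reactant? You have a three-membered carbon ring made of C2, C7 and a third carbon that carries an exocyclic methylene group. C7 bears a hydrogen and the hydroxyl group, O8 with H8 on it. C2 bears a hydrogen and the side carbon C4. And C4? It carries an amino group and a double bond to N5, and N5 bears one hydrogen of its own. Where does H8 go? It passes from O8 to N5. With C7-C2 broken, the three-membered ring is open. C7-O8 rises to a double bond, C4-C2 rises to a double bond, and C4-N5 drops to a single bond. At the saddle point the reacting atoms H8, O8, C7, C2, C4 and N5 form a ring of six atoms. What is new in the product? You get an open chain, with an aldehyde group at C7 and two amino groups on C4, one of them N5 carrying the former H8.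

On geometries from B3LYP-D3(BJ)/def2-SVP throughout: electronic energies in the gas phase, with barriers from the minimum at the reactant end of the path. +2.6 kcal/mol: by so much this step's barrier moves from B3LYP-D3(BJ)/def2-SVP, 7.4 kcal/mol, to ωB97M-V/def2-TZVP, 10.0 kcal/mol. The 31 steps of its class computed alike show +5.1 kcal/mol in the median for that change, eight of ten between +3.4 kcal/mol and +7.3 kcal/mol: this step lies under the lower end of that span. For a next step of this class computed alike, add the class's median to its barrier at B3LYP-D3(BJ)/def2-SVP and allow 2.2 kcal/mol either way for the barrier at ωB97M-V/def2-TZVP: the sum lay that near in eight of ten or more of the steps counted. Taken as it is, this step's barrier at B3LYP-D3(BJ)/def2-SVP misses the one at ωB97M-V/def2-TZVP by 2.6 kcal/mol; the class's median added gives a sum of 12.5 kcal/mol, 2.5 kcal/mol away: outside the allowance. This step belongs to the 31 steps counted.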